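Which bonds have to be made and which have to change, and between which labelled atoms? You can read them off the reaction as drawn: `O=[C:3]=[CH:5]F.O=[C:8]=[CH:6]Br>>O=[C:3]1[C@@H:5](F)[C:8](=O)[C@H:6]1Br`. As drawn, from left to right, this step is a [2+2] cycloaddition of two ketenes to a cyclobutane-1,3-dione.

Start on the left, where you have two separate molecules. In the fluorine-bearing ketene `O=[C:3]=[CH:5]F`, C3 carries a double bond to oxygen and a double bond to C5, and C5 carries one hydrogen and the fluorine. In the bromine-bearing ketene `O=[C:8]=[CH:6]Br`, C8 carries a double bond to oxygen and a double bond to C6, and C6 carries one hydrogen and the bromine.

So what has to happen between them? Two bonds form, and each joins one molecule to the other. C5-C8 forms, linking the fluorine-bearing carbon to the carbonyl carbon of the bromine-bearing ketene. C3-C6 forms, linking the carbonyl carbon of the fluorine-bearing ketene to the bromine-bearing carbon. Look at the pairing: each new bond runs from a halogen-bearing carbon to a carbon that holds an oxygen.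

And the double bonds you started from? C5-C3 drops to a single bond, and C6-C8 drops to a single bond. Nothing breaks outright, so every atom of both molecules ends up in the one product. The two carbon-oxygen double bonds stand as drawn on both sides of the arrow.

What is new on the right? You now have a four-membered ring of C3, C5, C8 and C6. C3 and C8 are its two carbonyl carbons, each bonded to C5 and to C6. C5 now bears fluorine and hydrogen, C6 bears bromine and hydrogen, and both are drawn as stereocentres.

B3LYP-D3(BJ)/def2-SVP, gas phase, for energies, geometries and harmonic frequencies alike; in this class two molecules meet at the saddle point, and both barriers count from the separated molecules. Zero-point energy is what a molecule's vibrations keep at absolute zero; a barrier takes in its change from starting point to saddle point. In electronic energy 7.0 kcal/mol, with zero-point energy 8.0 kcal/mol: this reaction's correction comes to +1.0 kcal/mol. Four in five of 99 counted reactions of the class show a correction from +0.7 kcal/mol to +1.7 kcal/mol, median +1.2 kcal/mol. A margin of 0.5 kcal/mol around the electronic barrier plus 1.2 kcal/mol took in at least four in five of these reactions: keep it for a further reaction. Here: 7.0 kcal/mol plus 1.2 kcal/mol makes 8.2 kcal/mol, against 8.0 kcal/mol computed: 0.2 kcal/mol apart, inside the margin.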